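Which groups sit at the reacting atoms? The reaction as drawn is `C[C:4]#[N+:2][N-:3]/[C:8](C)=[N:7]/c1ccccc1F>>C[c:4]1[n:2][n:3][c:8](C)[n:7]1-c1ccccc1F`.

The step drawn here, read from left to right, is a ring closure of an N-imidoyl nitrile imine to a 4H-1,2,4-triazole.

What does the reactant carry at each of these atoms? C4 bears a methyl group and is triply bonded to N2, which carries the formal positive charge. N3, the neighbour of N2, carries the formal negative charge and is joined by a single bond to C8. C8 bears another methyl group and a double bond to N7. N7 bears the fluorophenyl group, whose fluorine stands on the ring carbon next to the one attached to N7.

Which bond is new? C4-N7 forms, and it closes the ring.

What becomes of the bonds already present? C8-N7 drops to a single bond. N3-C8 rises to a double bond. C4-N2 is triple in the reactant and double in the product, when the product is written with alternating bonds.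

What does the product look like? It holds a five-membered ring of two carbons and three nitrogens, and it carries no formal charges.

A barrier is counted from the reactant at its lowest located minimum; the barriers told here are electronic energies, all at B3LYP-D3(BJ)/def2-SVP; a solvent model enters by single points alone, on the geometries optimised in the gas phase.

For this step the calculation gives a barrier of 4.9 kcal/mol in the gas phase and of 5.7 kcal/mol in a conductor-like polarizable continuum model of toluene: a change of +0.8 kcal/mol.

With 44 steps of this class counted, the barrier shifts by a median of +0.5 kcal/mol, in eight of ten steps by +0.2 kcal/mol to +0.8 kcal/mol; this step is one of the counted; it lies at the upper edge of that span.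

With a further step of the class in view, the barrier in the gas phase plus 0.5 kcal/mol serves as the estimate of the one in the conductor-like model of toluene; the margin on that is 0.3 kcal/mol, the farthest that the span runs from its median; what the margin covers is the shift's spread among the counted steps, not a model's error; the margin of this class is larger than half of its median shift (0.3 kcal/mol against 0.5 kcal/mol): in eight of ten counted steps the barrier shifts the same way, by +0.2 kcal/mol at one end and +0.8 kcal/mol at the other.

With this step's own numbers the rule reads 4.9 kcal/mol plus 0.5 kcal/mol, or 5.4 kcal/mol; in the conductor-like model of toluene the calculation finds 5.7 kcal/mol; the gap, 0.3 kcal/mol, lies inside the margin; without the 0.5 kcal/mol of the rule the gap is 0.8 kcal/mol.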